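The reactant `C=C[C:5](C)([N+:1]([O-:4])=[CH2:7])[CH3:2]` carries a formally positive nitrogen N1 that bears the negatively charged oxygen O4, is doubly bonded to the methylene carbon C7, and is singly bonded to the quaternary carbon C5. C5 holds four substituents: N1, a vinyl group, an unlabelled methyl group, and the methyl carbon C2 with its hydrogen H2. The atoms O4, N1, C5, C2 and H2 form a continuous chain in the drawn structure, with O4 at one end and H2 at the other. The products are `[OH:4][N:1]=[CH2:7]`, in which the former H2 is attached to O4, and `C=C[C:5](C)=[CH2:2]`, in which C5 and C2 are joined by a double bond next to the vinyl group. Reading reactant against products gives the list of changes. O4-H2 forms. C5-N1 breaks, and C2-H2 breaks. C5-C2 rises to a double bond. N1 and O4 are drawn with formal charges in the reactant and without them in the product.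

Three questions remain open once the structures have been read. Does the hydrogen leave C2 and arrive at O4 in one motion, or does one of these two events run apart from the other? Where along the path does the transition state lie? How high is the barrier?

Some conventions are needed for what comes next: the bond orders are of Wiberg's kind, in the IAO basis and the charges are IAO charges. For the energies, energies are given in electronic energy at B3LYP-D3(BJ)/def2-SVP in the gas phase, unless something else is named, and a barrier is counted from the minimum at the reactant end of the path.

The path is followed from the reactant end. The things to look at in the middle of the stretch are the separation of C5 from N1, the distance from O4 to H2, and the hold of C2 on H2. In the calculation, at 50% of the stretch of the path in which the bonds change the electronic energy at B3LYP-D3(BJ)/def2-SVP in the gas phase is 22.8 kcal/mol above the minimum at the reactant end of the path, with O4-H2 at 1.63 Å (bond order 0.14), C5-N1 at 2.13 Å (0.42), C2-H2 at 1.15 Å (0.77).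

Next comes the position of the saddle point, where the hydrogen stands between its two partners. According to the computed path, the transition state comes at 67% of the stretch of the path in which the bonds change. The geometry there can be set out bond by bond: at 67% of the stretch of the path in which the bonds change the electronic energy at B3LYP-D3(BJ)/def2-SVP in the gas phase is 28.5 kcal/mol above the minimum at the reactant end of the path, with O4-H2 at 1.26 Å (bond order 0.42), C5-N1 at 2.23 Å (0.24), C2-H2 at 1.35 Å (0.45).

The height of this point is the quantity asked for above. The path itself yields a barrier in electronic energy above the minimum at the reactant end of the path at B3LYP-D3(BJ)/def2-SVP in the gas phase that comes to 28.5 kcal/mol. A single-point energy on the same geometries gives a barrier in electronic energy above the minimum at the reactant end of the path at ωB97M-V/def2-TZVP//B3LYP-D3(BJ)/def2-SVP in the gas phase that comes to 34.7 kcal/mol.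

Beyond the saddle point the place to look is again H2, now on the side of O4, along with what remains between C5 and N1. The optimised path shows that at 74% of the stretch of the path in which the bonds change the electronic energy at B3LYP-D3(BJ)/def2-SVP in the gas phase is 24.5 kcal/mol above the minimum at the reactant end of the path, with O4-H2 at 1.04 Å (bond order 0.66), C5-N1 at 2.25 Å (0.14), C2-H2 at 1.61 Å (0.19).

The question about the two bonds to hydrogen is still to be answered, and it concerns the whole path. The analysis of the bond orders finds that along the path C2-H2 and O4-H2 change together.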